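`CC(C)(C)OC(=O)[CH:9]=[CH2:10].FC(F)(F)[C:3](=[O:2])[O:8][OH:4]>>CC(C)(C)OC(=O)[C@@H:9]1[CH2:10][O:4]1.FC(F)(F)[C:3]([OH:2])=[O:8]`

`CC(C)(C)OC(=O)[CH:9]=[CH2:10].C[C:3](=[O:2])[O:8][OH:4]>>CC(C)(C)OC(=O)[C@H:9]1[CH2:10][O:4]1.C[C:3]([OH:2])=[O:8]`

Each of the two reactions drawn here, read from left to right, is an epoxidation of an alkene by a peracid (the Prilezhaev reaction).

Same in both: the alkene, tert-butyl acrylate, with its double bond between C9 and C10 and the tert-butyl ester group on C9; C10 is a bare methylene end. The oxidant in each case is a peracid. Its carbonyl carbon is C3, its carbonyl oxygen is O2, its two peroxide oxygens are O8 and O4, and H4 sits on O4.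

The bond changes are shared as well. C10-O4 forms and C9-O4 forms, so O4 ends up bonded to both alkene carbons, and C10-C9 drops to a single bond. O4-O8 breaks. O4-H4 breaks and H4-O2 forms. O8-C3 rises to a double bond and C3-O2 drops to a single bond, so the carbonyl oxygen of the product acid is O8.

One group differs, the one on C3: a trifluoromethyl group in the trifluoromethyl member, a methyl group in the methyl member. C3 keeps its three neighbours throughout, and the group stays bonded to it. That puts the group on an atom with no bond formed or broken, directly next to O2 and O8; the group itself is three bonds from O4.

Each reaction gives an epoxide, a three-membered ring of C9, C10 and O4 with the ester group on C9. The other product is trifluoroacetic acid in the trifluoromethyl member and acetic acid in the methyl member, with the former H4 on O2.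

Both levels use one set of geometries, optimised at B3LYP-D3(BJ)/def2-SVP; every barrier below is an electronic energy in the gas phase; no lower barrier is named where the two lie within 1.0 kcal/mol; either member's barrier starts from the separated molecules.

At B3LYP-D3(BJ)/def2-SVP one finds a barrier of 7.6 kcal/mol for the trifluoromethyl member and of 12.7 kcal/mol for the methyl member; the trifluoromethyl member's is the lower by 5.1 kcal/mol.

The trifluoromethyl member comes to a barrier of 19.7 kcal/mol at ωB97M-V/def2-TZVP, the methyl member to one of 26.4 kcal/mol; between the two lies a gap of 6.7 kcal/mol, the trifluoromethyl member being the lower.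

The trifluoromethyl member's barrier moves by +12.1 kcal/mol from B3LYP-D3(BJ)/def2-SVP to ωB97M-V/def2-TZVP, the methyl member's by +13.7 kcal/mol; the gap, the methyl member's barrier less the trifluoromethyl member's, goes from +5.1 kcal/mol to +6.7 kcal/mol: a move of 1.6 kcal/mol.

Across 474 counted pairs of 397 reactions in this class, a barrier's move has a median size of 11.5 kcal/mol, a gap's move one of 0.7 kcal/mol, and eight of ten gaps move by no more than 1.3 kcal/mol; where the gap is called at B3LYP-D3(BJ)/def2-SVP, in 354 pairs, the order holds at ωB97M-V/def2-TZVP in 334, turns in 2 and is too close to call in 18; the class's count takes in this pair too.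

If a further pair of this class is in question, the gap at B3LYP-D3(BJ)/def2-SVP carries over to ωB97M-V/def2-TZVP as it is, within 1.3 kcal/mol in eight cases of ten; the barriers themselves move at least twice as far: 11.5 kcal/mol in the median against 0.7 kcal/mol; none of these numbers says how accurate either level is.

The gap of this pair moves by 1.6 kcal/mol, which lies beyond the 1.3 kcal/mol that covers eight cases of ten; the pair's order holds: the trifluoromethyl member has the lower barrier at B3LYP-D3(BJ)/def2-SVP and at ωB97M-V/def2-TZVP.

How often such an estimate holds was counted on some computed cases of the class; for further cases it may hold less often.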